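How much does the barrier of the step `C/[CH:6]=[CH:9]/[CH:4]=[CH2:5].C1COC(C[CH:7]=[O:1])O1>>C[C@@H:6]1[CH:9]=[CH:4][CH2:5][O:1][C@@H:7]1CC1OCCO1` differ from one level of theory to another?

Let us begin with the bonds. Two bonds have to be made, C6-C7 and C5-O1. C6 is the diene carbon that carries the methyl group, C5 is the methylene end of the diene, C7 is the aldehyde carbon and O1 is its oxygen. Reading the two sides of the drawing, C7-O1 drops to a single bond, C6-C9 and C4-C5 each drop to a single bond, and C9-C4 rises to a double bond. The product has a six-membered ring made of C5, C4, C9, C6, C7 and O1, and the five-membered ring with its two oxygens stays as it was.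

The step drawn here, read from left to right, is a hetero-Diels-Alder reaction of a diene with a heterodienophile.

The saddle point and the minima on both sides were optimised at one level only, B3LYP-D3(BJ)/def2-SVP, and each other level is a single point on those structures. At the saddle point the reacting atoms form a ring of six atoms, and its shape is endo. Two questions stand open. What does each other level do to the barrier of this one saddle point? And how high is the barrier at each of them?

Energies are given in electronic energy at B3LYP-D3(BJ)/def2-SVP in the gas phase and a barrier is counted from the separated molecules, unless something else is named.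

Start with the dispersion term: at B3LYP-D3(BJ)/def2-SVP, in electronic energy, the D3(BJ) dispersion term lowers the barrier, counted from the separated molecules, by 8.3 kcal/mol. Next, keep the functional and change the basis set: set against B3LYP-D3(BJ)/def2-SVP, B3LYP-D3(BJ)/def2-TZVP//B3LYP-D3(BJ)/def2-SVP raises the barrier, counted from the separated molecules, by 3.3 kcal/mol; both barriers are in electronic energy in the gas phase. Now change the functional and keep the basis set: set against B3LYP-D3(BJ)/def2-SVP, PBE0-D3(BJ)/def2-SVP//B3LYP-D3(BJ)/def2-SVP lowers the barrier, counted from the separated molecules, by 2.0 kcal/mol; both barriers are in electronic energy in the gas phase. Then change both: set against B3LYP-D3(BJ)/def2-SVP, PBE0-D3(BJ)/def2-TZVP//B3LYP-D3(BJ)/def2-SVP moves the barrier, counted from the separated molecules, by 0.2 kcal/mol: the two values count as about the same; both barriers are in electronic energy in the gas phase. The remaining level brings another functional and another basis set: set against B3LYP-D3(BJ)/def2-SVP, ωB97X-D/6-311+G(d,p)//B3LYP-D3(BJ)/def2-SVP raises the barrier, counted from the separated molecules, by 4.9 kcal/mol; both barriers are in electronic energy in the gas phase.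

Now the barriers themselves, in the same order of levels, with the geometry's own level in front: the barrier in electronic energy above the separated molecules in the gas phase, always with the saddle point and the minima on both sides as optimised at B3LYP-D3(BJ)/def2-SVP, comes to 20.9 kcal/mol at B3LYP-D3(BJ)/def2-SVP, 29.2 kcal/mol at B3LYP/def2-SVP, 24.2 kcal/mol at B3LYP-D3(BJ)/def2-TZVP, 18.9 kcal/mol at PBE0-D3(BJ)/def2-SVP, 21.1 kcal/mol at PBE0-D3(BJ)/def2-TZVP and 25.8 kcal/mol at ωB97X-D/6-311+G(d,p).

The same structures also answer a further question: how much energy separates the two sides of the drawing? The calculation starts from a -25.6 kcal/mol reaction energy at B3LYP-D3(BJ)/def2-SVP in the gas phase, in electronic energy, between the separate, relaxed molecules of the two sides. Beside it stands a -18.3 kcal/mol reaction energy at B3LYP/def2-SVP//B3LYP-D3(BJ)/def2-SVP in the gas phase, in electronic energy, between the separate, relaxed molecules of the two sides. Changing the basis set brings a -18.5 kcal/mol reaction energy at B3LYP-D3(BJ)/def2-TZVP//B3LYP-D3(BJ)/def2-SVP in the gas phase, in electronic energy, between the separate, relaxed molecules of the two sides. Changing the functional brings a -33.8 kcal/mol reaction energy at PBE0-D3(BJ)/def2-SVP//B3LYP-D3(BJ)/def2-SVP in the gas phase, in electronic energy, between the separate, relaxed molecules of the two sides. Changing both brings a -28.6 kcal/mol reaction energy at PBE0-D3(BJ)/def2-TZVP//B3LYP-D3(BJ)/def2-SVP in the gas phase, in electronic energy, between the separate, relaxed molecules of the two sides. The remaining level brings a -25.9 kcal/mol reaction energy at ωB97X-D/6-311+G(d,p)//B3LYP-D3(BJ)/def2-SVP in the gas phase, in electronic energy, between the separate, relaxed molecules of the two sides.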